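`[Rh+2:1]<-1<-2<-3<-4(<-[n:3]5c(cc(c(c5OCC=C)C#N)-c5ccc(cc5)Cl)-c5[cH:5]cccn5)([O:4]C(C)=[O:6])<-[cH-]5[cH]1[cH]2[cH]3[cH]45`

The organic partner is a bipyridine whose ring of N3 carries allyloxy, cyano and chlorophenyl groups, and it sits on Rh1 through N3: `[Rh+2:1]<-1<-2<-3<-4(<-[n:3]5c(cc(c(c5OCC=C)C#N)-c5ccc(cc5)Cl)-c5[cH:5]cccn5)([O:4]C(C)=[O:6])<-[cH-]5[cH]1[cH]2[cH]3[cH]45>>[Rh+2:1]<-1<-2<-3<-45(<-[cH]6[cH-]1[cH]2[cH]4[cH]63)(<-[n:3]1c(c(c(-c2ccc(cc2)Cl)cc1-c1nccc[c:5]15)C#N)OCC=C)<-[O:4]=C([OH:6])C`. The ligands of Rh1 at the start include cyclopentadienyl and acetate. Acetate sits on the metal through O4, and O6 stands free. The other pyridine ring keeps its nitrogen free and carries H5 on C5. The drawing leaves it out, but at the start C5 is in contact with Rh1. What happens here is a carbon-hydrogen cleavage at rhodium in which a bound carboxylate takes the hydrogen. As drawn, Rh1-C5 and H5-O6 form, and C5-H5 breaks. Both geometries and energies stem from a neural network potential named OrbMol v2. The complex is a singly charged cation, computed without a counterion. Opening the carboxylate chelate comes before this step and is not in the barrier.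

A blind forecast came first, and the forecaster was given the drawing, the type of step and a note on the start, with no number. It read the metal as fairly electrophilic, held by an unsubstituted ring that donated and crowded less than a permethylated one, with the free acetate oxygen O6 as the internal base. It reasoned that the start, already a sigma-type complex, had largely paid for ring twisting and acetate slippage, leaving a modest barrier set mainly by the swing of O6 toward H5 and the final bond reorganisation. It allowed that the cationic charge helped polarise C5-H5, while judging C5 not especially acidic. It pictured the end as mildly downhill, weighing a strong aryl-rhodium bond and a planar chelate against the lost carboxylate-metal interaction and some strain in the chelate. For the saddle point it imagined a late metal-carbon bond, with Rh1-C5 near its final length, and a substantially elongated C5-H5, the proton in transit to O6.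

OrbMol v2 approximates ωB97M-V/def2-TZVPD, and a small network taught at that level on similar steps corrected its electronic energies. Zero-point energy is left out of the electronic energies, and a hydrogen moves in this step. The zero is the starting form, in gas-phase electronic energy. The calculation gives a 3.7 kcal/mol barrier. One initial conformer lies behind the barrier. On the barrier the forecaster offered 9.0 kcal/mol, which is 5.3 kcal/mol too high. The path also has a return barrier of 21.3 kcal/mol. The second minimum sits 17.6 kcal/mol below the first. On end minus start the forecaster offered -4.0 kcal/mol, which is 13.6 kcal/mol too high.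

The geometry follows the same three points. In the reactant form Rh1-C5 is 2.51 Å, at the saddle point 2.22 Å, in the product form 2.03 Å. The guess for Rh1-C5 in the transition state, 2.16 Å, was 0.06 Å too short. In the reactant form C5-H5 is 1.09 Å, at the saddle point 1.27 Å. The guess for C5-H5 in the transition structure, 1.35 Å, came out 0.08 Å too long. H5-O6 is 1.41 Å at the saddle point and 0.98 Å in the product form. At the transition state the angle C5-H5-O6 comes to 165°. The new metallacycle runs through Rh1, C5, the carbon joining the pyridine rings, its partner carbon and N3. At the saddle point the angle N3-Rh1-C5 is 77°, in the product form 79°. Rh1-N3 runs from 2.11 Å through 2.10 Å at the transition state to 2.10 Å. Acetic acid stays on the metal through O4, with the former H5 now on O6. Rh1-O4 passes from 2.02 Å through 2.06 Å in the transition structure to 2.14 Å.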